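The forecaster had the structures, the list of bonds that change, the level and the medium, and it had no number from the calculation: no energy, no length, no bond order. The reaction as drawn is `C[C:1](=O)[O:6]/[C:3](C)=[CH:4]\[C:5](c1ccco1)=[O:2]>>C[C:1](=O)[O:2]/[C:5](c1ccco1)=[CH:4]\[C:3](C)=[O:6]`. As drawn, from left to right, this step is a 1,5-shift of an acyl group between the two oxygens of an enol ester of a 1,3-dicarbonyl compound.

In the reactant, C1 of the acetyl group is bonded to O6. O6 stands on C3, which also bears a methyl group, while C5 bears the furan ring and the carbonyl oxygen O2. The new bond O2-C1 forms and O6-C1 breaks. C3-O6 rises to a double bond and O2-C5 drops to a single bond. C5-C4 rises to a double bond and C4-C3 drops to a single bond. Each end of the step thus holds an acetoxy group on one of the outer carbons and a ketone on the other.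

The forecaster reasoned that the carbonyl oxygen O2 would add to the ester carbon C1 while O6 left. It argued that the ester carbonyl should be a poor electrophile and that the carbonyl oxygen should be a weak nucleophile. It thought the cyclic arrangement would offset this in part, and it guessed the barrier from that balance. The forecaster judged the two ends to be chemically similar, with the acetoxy group and the ketone merely trading places. It concluded that the transition state should be central. It pictured both carbon-oxygen bonds there as long and partial, of nearly equal length. The forecaster expected O2-C1 to be marginally shorter than O6-C1.

Now to the calculation, and to the height of the climb. The level is ωB97M-V/def2-TZVP//B3LYP-D3(BJ)/def2-SVP in the gas phase and the energies are given in free energy (low modes after Grimme, 1 M), unless something else is named; a barrier is counted from the minimum at the reactant end of the path. The calculation gives a barrier in free energy (low modes after Grimme, 1 M) above the minimum at the reactant end of the path at ωB97M-V/def2-TZVP//B3LYP-D3(BJ)/def2-SVP in the gas phase that comes to 14.2 kcal/mol. The blind forecast of 28.0 kcal/mol for the barrier in free energy (low modes after Grimme, 1 M) above the minimum at the reactant end of the path at ωB97M-V/def2-TZVP//B3LYP-D3(BJ)/def2-SVP in the gas phase was 13.8 kcal/mol too high. Between the two ends of the step stands a -0.1 kcal/mol reaction energy in free energy (low modes after Grimme, 1 M) between the minima at the two ends of the path at ωB97M-V/def2-TZVP//B3LYP-D3(BJ)/def2-SVP in the gas phase.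

Next comes the geometry of the transfer. The path opens with O6-C1 at 1.39 Å at the reactant end of the path and ends with O2-C1 at 1.39 Å at the product end of the path. For the incoming oxygen, the optimised structure has O2-C1 at 1.74 Å at the transition state. The forecast of 1.95 Å for O2-C1 was 0.21 Å too long. For the departing oxygen, the same structure has O6-C1 at 1.74 Å. The forecast of 1.98 Å for O6-C1 was 0.24 Å too long. O2-C1 at the transition state, 1.74 Å, and O6-C1, 1.74 Å, are about the same.

The bonding at the saddle point comes after the distances. By bond order is meant the Wiberg bond order in the IAO basis, by charge the IAO charge, at B3LYP-D3(BJ)/def2-SVP. The two bonds to the acetyl carbon show a bond order of 0.48 for O2-C1 at the transition state and a bond order of 0.47 for O6-C1. The carbon backbone shows a bond order of 1.33 for C5-C4 and a bond order of 1.36 for C4-C3. The two remaining carbon-oxygen bonds show a bond order of 1.39 for C3-O6 and a bond order of 1.35 for O2-C5. O2-C1 has made 49% of its change in bond order, and O6-C1 has made 52% of its change in bond order. The two forming and breaking bonds have made 51% of their change in bond order on average. The computed saddle point has a synchronicity of 0.97 at the transition state. It also carries a single imaginary frequency of 373i cm-1. Of the stretching of the two forming and breaking bonds in the imaginary mode, O2-C1 makes up 48%. Along the path the bonds change in one stage.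

Last comes the place of the saddle point along the path. The blind forecast that the transition state would be central holds: this is a central transition state.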